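Start at the reactant end of the path, where every bond still stands as drawn: `C[n:6]1[n:5][c:1](-c2cccc(C#N)c2)[o:8][c:2]1=O>>C[N-:6][N+:5]#[C:1]c1cccc(C#N)c1.O=[C:2]=[O:8]`. As drawn, from left to right, this step is a loss of carbon dioxide from a 1,3,4-oxadiazol-2(3H)-one to a nitrile imine.

Take the left side of that arrow. The reactant `C[n:6]1[n:5][c:1](-c2cccc(C#N)c2)[o:8][c:2]1=O` is a five-membered ring of two nitrogen atoms, two carbon atoms and one oxygen atom. Walk round it by the labels. N6 carries a methyl group and is bonded to N5 and to C2. N5 is joined to C1 by the double bond of the ring. C1 carries an aryl group, a benzene ring with a cyano group meta to the point of attachment, and C1 is also bonded to O8. O8 links back to C2. C2 is the carbonyl carbon of the ring: besides its bonds to O8 and N6 it has a double bond to an oxygen outside the ring. The methyl group therefore sits on a reacting nitrogen, and the aryl group sits on a reacting carbon. The cyano group stands out on the aryl ring, away from every bond that changes.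

Now the bonds. Two bonds break: C1-O8 and N6-C2. Both are bonds of the ring, and cutting them lifts C2 and O8 out as one unit, with the outer oxygen still on C2. That unit is carbon dioxide, `O=[C:2]=[O:8]`, and in it C2-O8 rises to a double bond. The atoms left behind make an open chain, the nitrile imine `C[N-:6][N+:5]#[C:1]c1cccc(C#N)c1`, which runs from the methyl group through N6 and N5 to C1 and on to the aryl group. C1-N5, a double bond in the ring, is drawn as a triple bond in this product. N5-N6 is drawn single on each side of the arrow. N6 now has a formal negative charge and N5 a formal positive charge, while the reactant is drawn with formal charges on none of its atoms. C1 has three neighbours in the reactant and two in the product; N6 likewise goes from three neighbours to two. No bond forms between atoms that were unconnected in the reactant: one molecule goes in and two come out.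

At B3LYP-D3(BJ)/def2-SVP in the gas phase: electronic energies, counted from the minimum at the reactant end of the path; a bond's progress is the share made of its change in Wiberg bond order between the path's two ends. The step has a barrier of 55.9 kcal/mol and a reaction energy of +42.8 kcal/mol. The saddle point in numbers: C1-O8 2.46 Å (bond order 0.12) and N6-C2 1.67 Å (bond order 0.60). On the mean the two breaking bonds have come 68% of their way at the saddle point; the 44 steps of its class computed alike show a median of 70%, eight of ten between 68% and 70%: this step lies at the lower edge of that span, within a point of its end. Cut in two at their median reaction energy, +37.1 kcal/mol, these steps stand so: the less uphill half has its saddle points at a median of 70%, the other half at 70%: within a point of each other: in this class the two halves do not part; this step is of the more uphill half. Its class beside two others computed alike, in the order of their median reaction energies; each gives that median and the median of how far the bonds have come at the saddle points: 44 steps of the kind a ring closure of an N-acyl nitrile imine to a 1,3,4-oxadiazole: -31.9 kcal/mol, 16%; 153 steps of the kind a hetero-Diels-Alder reaction of a heterodiene with an alkene: -28.7 kcal/mol, 36%; this step's own class, 44 steps: +37.1 kcal/mol, 70%. Of every 100 steps of this step's class 98 have the bond in C1-O8's place further along at the saddle point, 0 the one in N6-C2's place, and in 2 the two are level or no call can be made; in this step C1-O8 is the further along. A next step of this step's class has 2 points to allow for around the class's median: eight of ten or more of its steps keep within that. At the more reliable ωB97M-V/def2-TZVP the median reaction energy for the ring closure of an N-acyl nitrile imine to a 1,3,4-oxadiazole would be about -41 kcal/mol in place of -31.9 kcal/mol.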